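How far along its path does the saddle point lie when this carbene adds to this alkyne, and does the step go with the others of its class?

Let us begin with the drawing and take it one atom at a time: `[F:5][C:8][F:2].CC[C:3]#[C:7]C(C)(C)C>>CC[C:3]1=[C:7](C(C)(C)C)[C@:8]1([F:5])[F:2]`. On the left stand two molecules. The first is `[F:5][C:8][F:2]`, in which the carbon C8 carries two fluorine atoms, F5 and F2, and has no other substituent and no hydrogen. The second is the alkyne `CC[C:3]#[C:7]C(C)(C)C`, with C3 and C7 as its two triply bonded carbons. C3 bears an ethyl group, joined through its methylene carbon. C7 bears a tert-butyl group, joined through a quaternary carbon that carries three methyl groups. Neither C3 nor C7 bears a hydrogen, so both ends of the triple bond are substituted, and the two ends carry different groups. The alkyne has no other multiple bond: the ethyl and tert-butyl groups are saturated throughout.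

The step drawn here, read from left to right, is an addition of a singlet carbene to an alkyne (a cyclopropene forms).

Now for the account of the bonds. Two bonds form, and both start from C8: C8-C3 and C8-C7. C8 thus ends up bonded to four atoms, namely F5, F2, C3 and C7. No bond is drawn as breaking. The link C3-C7 stays in place, drawn triple on the left and double on the right. The product `CC[C:3]1=[C:7](C(C)(C)C)[C:8]1([F:5])[F:2]` holds a three-membered ring. The members of that ring are C3, C7 and C8. Each of C3 and C7 takes one new bond, and the partner in both cases is C8. The ethyl group stays on C3 and the tert-butyl group stays on C7, so each of the two doubly bonded ring carbons carries the group it carried in the alkyne. C8 keeps both fluorine atoms, and F5-C8 and C8-F2 are drawn single on both sides. How high is the barrier to this step, and how far have C8-C3 and C8-C7 come at the saddle point?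

Counted from the complex of the two partners, the energies are electronic, at B3LYP-D3(BJ)/def2-SVP in the gas phase; how far a bond has come is measured by the share made of its change in Wiberg bond order from end to end of the path.

The barrier comes to 5.5 kcal/mol, the reaction energy to -52.1 kcal/mol.

At the saddle point C8-C3 measures 2.48 Å (bond order 0.29) and C8-C7 measures 2.02 Å (bond order 0.37).

31%: so far, on the mean, the two forming bonds have come at the saddle point; over 207 steps of the class, computed alike, the median is 27%, and the middle eight tenths run from 20% to 36%: this step lies inside that span.

Up to a reaction energy of -55.8 kcal/mol, their median, these steps make up the more downhill half, with saddle points at a median of 25%; the other half at 32%: in this class the bonds have come less far at the saddle points of the more downhill steps; this step is of the less downhill half.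

Its class beside two others computed alike, in the order of their median reaction energies; each gives that median and the median of how far the bonds have come at the saddle points: this step's class, 207 steps: -55.8 kcal/mol, 27%; a transfer of two hydrogens from an amine borane to a carbonyl group, 235 steps: -17.5 kcal/mol, 38%; a 1,3-borotropic shift of an allylboron compound, 155 steps: +4.5 kcal/mol, 54%.

Within 9 points of the median of this step's class: there lie eight of ten or more of its steps, and so much a next step of the class has to allow for; less far the more downhill that next step is.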